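The bond that turns comes first. In `Cn1c([cH:10][c:5](-[c:9]2[cH:8]ccc[c:2]2[CH3:3])[c:1]2[cH:4]c([C@@](c3cncn3C)(OC)c3ccc(cc3)Cl)ccc12)=O`, molecule A, I look at C5-C9. In `n1[c:11]2n(n[cH:13][c:12]2-[c:17]2[c:16](cc(F)c[cH:18]2)[CH3:14])c(NCc2ncccc2)cc1C`, molecule B, I look at C17-C12. In each the step is a turn around the bond that joins two aromatic rings, through the flat form. I take all my numbers from one place. Both geometries and energies rest on OrbMol v2, a neural network potential. Now I compare the drawings, starting with what they share. Each axis leaves a benzene ring and lands on a fused ring system. Each benzene ring carries a methyl group beside the axis. Each fused system holds a second ring on the far side of the axis. Then I look for what differs. The ring holding C5 has six atoms, among them a carbonyl carbon and a nitrogen with a methyl group. The ring holding C12 has five atoms, among them a pair of bonded nitrogens. The benzene ring of molecule B also holds a fluorine opposite the axis. Away from the axis, molecule A has a carbon bearing a methoxy group, a chlorophenyl ring and a methylimidazole ring. Away from the axis, molecule B has a methyl group and an amino group linked through one carbon to a pyridine ring.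

I take molecule A first. Around C5-C9 of molecule A, C10 bears a hydrogen, C1 belongs to a fused ring, C8 bears a hydrogen and C2 bears a methyl group. Which neighbours meet at the top? Going through the plane brings C1 of molecule A past C8 and C10 past C2. I follow the rings through the turn. The twist of one ring against the other of molecule A moves from about 75° through 15° at the saddle to about 80°. At the saddle point the torsion angle C1-C5-C9-C2 of molecule A comes to 161°. How tight do the edges get? On the edge where C1 of molecule A faces C8, the closest contact at the saddle point is H4···H8 at 1.70 Å. On the edge where C10 of molecule A faces C2, the closest contact at the saddle point is H10···H3 at 1.96 Å. Next I check the frame around the axis. At the transition state C5-C9 of molecule A comes to 1.50 Å; it is 1.49 Å at the start and 1.49 Å at the end. At the saddle point the angle C5-C9-C2 of molecule A comes to 122°; it is 120° at the start and 120° at the end. How much energy does this turn take? Counting starts at the starting form, in gas-phase electronic energy. I read a barrier of 22.2 kcal/mol for molecule A. Each barrier comes from one starting conformer only. End minus start of molecule A is 0.5 kcal/mol, too little to call one the lower. Each molecule has a single located transition state here, and more may exist.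

Now I turn to the second drawing. Next to the axis of molecule B, C18 bears a hydrogen, C16 bears a methyl group, C13 bears a hydrogen and C11 belongs to a fused ring. I ask what meets what this time. At the transition state C16 of molecule B faces C13 and C18 faces C11. At the saddle point the twist of one ring against the other of molecule B comes to 0°; it is about 40° at the start and about 40° at the end. Where C16 of molecule B passes C13, H14···H13 closes to 2.11 Å in the transition state. Here I find a saddle point 2.0 kcal/mol above the start for molecule B. End minus start of molecule B is 0.0 kcal/mol, too little to call one the lower. The potential was fitted to ωB97M-V in def2-TZVPD. I put the barriers together. Molecule B passes over a barrier 20.2 kcal/mol lower than that of molecule A. I look back at both drawings. These are different molecules, so a gap in barrier need not come from the axis alone.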